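The ring of atoms in which the bonds change has five members at the saddle point, and all five can be picked out of the reaction as drawn: `CC(=O)[C:9]#[N+:2][N-:7]C.C[C:6]#[C:1]Br>>CC(=O)[c:9]1[n:2][n:7](C)[c:1](Br)[c:6]1C`. As drawn, from left to right, this step is a 1,3-dipolar cycloaddition of a nitrile imine to an alkyne. The nitrile imine, `C[N-:7][N+:2]#[C:9]C(C)=O`, is an open chain, and its reacting stretch runs through C9, N2 and N7. C9 carries an acetyl group and is joined to N2 by a triple bond. N2 carries the positive formal charge and has no substituent of its own. A single bond joins it to N7, which carries the negative formal charge and a methyl group. The alkyne, `C[C:6]#[C:1]Br`, brings the other two ring atoms, C6 and C1, joined by a triple bond. C6 carries a methyl group and C1 carries a bromine atom. This molecule has no formal charges and no hydrogen on either alkyne carbon. Two new bonds join the molecules. C9-C6 forms between the carbon with the acetyl group and the carbon with the methyl group. N7-C1 forms between the nitrogen with the methyl group and the carbon with the bromine atom. Written with localised bonds, the product has C9-N2 and C6-C1 as double bonds, and each of these was a triple bond in its starting molecule. The carbon-oxygen double bond of the acetyl group lies outside the bonds that change, and the bond from C1 to bromine stays in place. The product is a neutral ring of three carbons and two nitrogens. In it, C9 has gained C6 as a neighbour, C1 has gained N7, and N2 bears no group beyond its two ring neighbours.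
Both barriers count from the separated molecules, at B3LYP-D3(BJ)/def2-SVP, with geometries and harmonic frequencies of that level, as ideal gases at 298.15 K and 1 atm each; in this class two molecules meet at the saddle point. A Gibbs free energy of activation adds to the electronic barrier the changes in zero-point energy, thermal enthalpy and, times minus the temperature, entropy. In electronic energy 5.5 kcal/mol, in free energy 18.6 kcal/mol: this reaction's correction comes to +13.1 kcal/mol. By itself the entropy term is +12.7 kcal/mol: two molecules that moved freely are one unit at the saddle point, and that motion is now vibration. In the 108 reactions counted for this class the median correction is +12.3 kcal/mol, four in five from +11.3 kcal/mol to +13.9 kcal/mol; here it lies inside that range. A margin of 1.6 kcal/mol around the electronic barrier plus 12.3 kcal/mol took in at least four in five of these reactions: keep it for a further reaction. For this reaction the sum is 17.8 kcal/mol, the computed barrier 18.6 kcal/mol: a gap of 0.8 kcal/mol, inside the margin.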